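Start with what stays the same in both reactions, everyone: a ring with a hydrogen on its nitrogen, a sulfur double-bonded to the neighbouring carbon, and one water molecule. Here is the methyl case as drawn: `Cc1cc[nH:4]c(=[S:3])c1.[OH2:2]>>Cc1cc[n:4]c([SH:3])c1.[OH2:2]`. Read the labels and you find four bonds on the move. H4-N4 breaks and H4-O2 forms; O2-H2 breaks and S3-H2 forms. The water takes H4 from N4 and hands H2 to S3.

What changes? One group. The methyl on the ring carbon opposite N4 gives way to a trifluoromethyl, as in `FC(F)(F)c1cc[nH:4]c(=[S:3])c1`. That ring carbon gains and loses no bond, and it is next to neither N4 nor the carbon that carries S3. You have two open questions, then. Does a group out there reach the barrier at all? And what does each transition state look like, bond by bond?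

Take the barrier first. What follows is electronic energy at ωB97M-V/def2-TZVP on geometries from B3LYP-D3(BJ)/ma-def2-SVP (with p functions on hydrogen) in a conductor-like polarizable continuum model of water wherever nothing else is named, with each barrier counted from the separated molecules; the geometries were optimised in that medium too. Across the pair, going from the trifluoromethyl member to the methyl member raises the barrier in electronic energy above the separated molecules at ωB97M-V/def2-TZVP//B3LYP-D3(BJ)/ma-def2-SVP (with p functions on hydrogen) in a conductor-like polarizable continuum model of water by 2.0 kcal/mol, from 12.1 kcal/mol to 14.1 kcal/mol.

Now the transition states. By bond order is meant the Wiberg bond order in the IAO basis, by charge the IAO charge, at B3LYP-D3(BJ)/ma-def2-SVP (with p functions on hydrogen). The group stands opposite N4. The next bond to ask about is H4-N4: how does it stand beside H4-O2? At the transition state of the methyl member, H4-N4 and H4-O2 are about equally far along, and at the transition state of the trifluoromethyl member, H4-N4 and H4-O2 are about equally far along.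

And how do those two stand against S3-H2? At the transition state of the methyl member, H4-N4 is further along than S3-H2, and at the transition state of the methyl member, S3-H2 is less advanced than H4-O2. Turn to the trifluoromethyl member: at the transition state of the trifluoromethyl member, H4-N4 is further along than S3-H2, and at the transition state of the trifluoromethyl member, S3-H2 is less advanced than H4-O2.

What about O2-H2, the bond the water gives up? At the transition state of the methyl member, H4-N4 is further along than O2-H2, and H4-O2 is further along than O2-H2 at the transition state of the methyl member. On the trifluoromethyl side, at the transition state of the trifluoromethyl member, O2-H2 is less advanced than H4-N4, and at the transition state of the trifluoromethyl member, H4-O2 is further along than O2-H2.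

Now step back and look at the overall measures. The two members are about the same in the mean share of their change in bond order that the four forming and breaking bonds have made, the charge on H4, the charge on N4, the charge on H2 and the synchronicity, all at the transition state. Where does each saddle point stand on the path? The transition state is late in both members.

Next, the charges on sulfur and oxygen. The calculation puts a charge of -0.33 e on S3 at the transition state of the methyl member beside a charge of -0.62 e on O2. Across the pair you then read a charge of -0.31 e on S3 at the transition state of the trifluoromethyl member beside a charge of -0.60 e on O2.

Where does each reaction end? The reaction energy in electronic energy between the separate, relaxed molecules of the two sides at ωB97M-V/def2-TZVP//B3LYP-D3(BJ)/ma-def2-SVP (with p functions on hydrogen) in a conductor-like polarizable continuum model of water for the trifluoromethyl member, 6.2 kcal/mol, is lower than that for the methyl member, 8.0 kcal/mol.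

One last look at the two barriers: the barrier in electronic energy above the separated molecules at B3LYP-D3(BJ)/ma-def2-SVP (with p functions on hydrogen) in a conductor-like polarizable continuum model of water for the methyl member, 12.8 kcal/mol, is higher than that for the trifluoromethyl member, 11.1 kcal/mol.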